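`CC(C)(C)[NH:7][CH3:9].[O:2]=[CH2:4]`

The bonds to be made and broken: C4-N7 forms, C9-O2 forms, C9-N7 breaks and C4-O2 drops to a single bond, all in this reaction: `CC(C)(C)[NH:7][CH3:9].[O:2]=[CH2:4]>>CC(C)(C)[NH:7][CH2:4][O:2][CH3:9]`. The bonds that change in this step: a carbon-nitrogen bond forms, a carbon-oxygen bond forms, a carbon-nitrogen bond breaks and a carbon-oxygen double bond becomes a single bond; the members of its class, steps that start from two molecules, drawn from a public data set and recomputed here, share this pattern. The sorting looks at the changing bonds and at which of them share an atom, at nothing beyond in the molecules; the members hold up to 10 non-hydrogen atoms.

One molecule is a secondary amine. Its nitrogen N7 bears one hydrogen, a tert-butyl group and the methyl carbon C9. The other molecule is formaldehyde: its carbon C4 bears two hydrogens and a double bond to O2, and O2 bears nothing else. Both molecules are neutral, and neither contains a ring. The methyl carbon C9 is the atom that exchanges one neighbour for another, N7 for O2. The formaldehyde carbon gains the nitrogen as a neighbour. All four changes belong to one step and involve only four atoms: N7, C4, O2 and C9. At the saddle point these reacting atoms form a ring of four atoms. The product is an open chain with one amine nitrogen and one ether oxygen. N7 now bears C4 in place of the methyl carbon, C4 is a methylene group between nitrogen and oxygen, and O2 is a methoxy oxygen.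

In this class two molecules meet at the saddle point; level, geometries and harmonic frequencies: B3LYP-D3(BJ)/def2-SVP; ideal gases, 298.15 K, 1 atm each; barriers count from the separated molecules. From electronic to Gibbs free energy a barrier adds three changes: zero-point energy, thermal enthalpy, and entropy times minus the temperature. A correction of +13.2 kcal/mol leads from this step's barrier of 55.4 kcal/mol in electronic energy to 68.6 kcal/mol in free energy. Taken alone the entropy term amounts to +12.4 kcal/mol; joining two freely moving molecules into one unit at the saddle point trades translation and rotation for vibration. The class is counted over 120 steps: their median correction is +14.0 kcal/mol, and four in five of them fall between +11.8 kcal/mol and +15.4 kcal/mol; the step told here lies inside that range. To estimate a further step of this class, add 14.0 kcal/mol to its electronic barrier and expect to be within 2.2 kcal/mol, as for at least four in five counted steps. Tried on this step: 55.4 kcal/mol and 14.0 kcal/mol add up to 69.4 kcal/mol; the calculation gives 68.6 kcal/mol: 0.8 kcal/mol off, inside the margin.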